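`CC[B:4](CC)[C@H:8]1[CH:6]=[CH:5][CH:3]=[C:2]1Br`

A diethylboryl group sits on C8 of a five-membered carbon ring, bound through B4, and C8 also carries a hydrogen. What stands next to it? On one side lies C2, which carries the bromine; on the other lies C6, which carries a hydrogen. Here is the step as drawn: `CC[B:4](CC)[C@H:8]1[CH:6]=[CH:5][CH:3]=[C:2]1Br>>CC[B:4](CC)[C@@H:6]1[CH:8]=[C:2](Br)[CH:3]=[CH:5]1`. Now read the two sides against each other. On the right, B4 sits on C6, and C8 has joined C2 in a double bond. So B4-C8 breaks and B4-C6 forms. C8-C2 and C5-C3 each rise to a double bond, while C6-C5 and C3-C2 each drop to a single bond. The step drawn here, read from left to right, is a [1,5]-sigmatropic shift of a boryl group around a cyclopentadiene ring.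

You have the bonds, and several questions are open. How high is the barrier of this step? Does that number stay where it is when you change the kind of energy? From which point do you count it? And where does the step lead?

Start with the plainest number. What follows is electronic energy at ωB97M-V/def2-TZVP on geometries from B3LYP-D3(BJ)/def2-SVP in the gas phase, with each barrier counted from the reactant at its lowest located minimum, wherever nothing else is named. The calculation finds a barrier of 4.4 kcal/mol at ωB97M-V/def2-TZVP//B3LYP-D3(BJ)/def2-SVP in the gas phase, in electronic energy, above the reactant at its lowest located minimum.

Now walk through the kinds of energy, one at a time. Zero-point energy is the vibrational energy that every molecule keeps even in its lowest vibrational state. With that term in place, you have a barrier of 4.4 kcal/mol at ωB97M-V/def2-TZVP//B3LYP-D3(BJ)/def2-SVP in the gas phase, in electronic energy with zero-point energy, above the reactant at its lowest located minimum. How far does that term move the barrier? At B3LYP-D3(BJ)/def2-SVP in the gas phase, electronic energy with zero-point energy in place of electronic energy moves the barrier, counted from the reactant at its lowest located minimum, by 0.0 kcal/mol: the two values count as about the same. What about enthalpy? The computed value is a barrier of 4.0 kcal/mol at ωB97M-V/def2-TZVP//B3LYP-D3(BJ)/def2-SVP in the gas phase, in enthalpy, above the reactant at its lowest located minimum. And free energy? Here you meet a barrier of 5.1 kcal/mol at ωB97M-V/def2-TZVP//B3LYP-D3(BJ)/def2-SVP in the gas phase, in free energy (harmonic, 1 atm), above the reactant at its lowest located minimum. Change the treatment of the low modes and you have a barrier of 5.0 kcal/mol at ωB97M-V/def2-TZVP//B3LYP-D3(BJ)/def2-SVP in the gas phase, in free energy (low modes after Grimme, 1 atm), above the reactant at its lowest located minimum. Then change the standard state, and the harmonic value appears as a barrier of 5.1 kcal/mol at ωB97M-V/def2-TZVP//B3LYP-D3(BJ)/def2-SVP in the gas phase, in free energy (harmonic, 1 M), above the reactant at its lowest located minimum. The same change for the low-mode treatment gives a barrier of 5.0 kcal/mol at ωB97M-V/def2-TZVP//B3LYP-D3(BJ)/def2-SVP in the gas phase, in free energy (low modes after Grimme, 1 M), above the reactant at its lowest located minimum.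

From where did all of these count? Each one started from the reactant at its lowest located minimum. This step has one molecule and no partner, so the question concerns that molecule alone. The minimum at the reactant end of the path is a starting point of its own. The climb from there comes out as a barrier of 3.6 kcal/mol at ωB97M-V/def2-TZVP//B3LYP-D3(BJ)/def2-SVP in the gas phase, in electronic energy, above the minimum at the reactant end of the path.

Where does the step lead?

The step carries a 0.9 kcal/mol reaction energy at ωB97M-V/def2-TZVP//B3LYP-D3(BJ)/def2-SVP in the gas phase, in electronic energy, between the minima at the two ends of the path.

The same path shows a 1.6 kcal/mol reaction energy at B3LYP-D3(BJ)/def2-SVP in the gas phase, in electronic energy, between the minima at the two ends of the path.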